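`CC(=O)N(C)[c:11]1[c:7]([O:1][CH2:9][CH:6]=[CH2:8])[cH:10]c[cH:3][cH:5]1`

Two neighbouring carbons of a six-membered carbon ring carry the groups that matter here. C7 bears the ether oxygen O1, and O1 leads on to an allyl chain: C9 is the methylene joined to oxygen, C6 the central carbon, and C8 the terminal methylene of the double bond. C11, right next to C7, bears the nitrogen of an amide with a methyl and an acetyl group on it. The step as drawn is `CC(=O)N(C)[c:11]1[c:7]([O:1][CH2:9][CH:6]=[CH2:8])[cH:10]c[cH:3][cH:5]1>>CC(=O)N(C)[C@:11]1([CH2:8][CH:6]=[CH2:9])[C:7](=[O:1])[CH:10]=C[CH:3]=[CH:5]1`.

Read from left to right, C11-C8 forms and O1-C9 breaks. C7-O1 rises to a double bond, so the ring of the product is a ketone at C7. In the chain, C9-C6 rises to a double bond and C6-C8 drops to a single bond. C11 ends up holding both the amide nitrogen and the allyl chain, now attached through C8.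

As drawn, from left to right, this step is a Claisen-type [3,3]-sigmatropic rearrangement of an allyl vinyl or allyl aryl ether, sulfide or amine.

In the calculation the saddle point is a chair: the six atoms of its ring of reacting atoms lie roughly as in the chair form of cyclohexane, not as in its boat form. The saddle point and the minima on both sides were optimised at B3LYP-D3(BJ)/def2-SVP, and each further level is a single point on those geometries. How high is the barrier at each level? And how far does the number differ from one level to the next?

The level is B3LYP-D3(BJ)/def2-SVP in the gas phase, the energies are given in electronic energy and a barrier is counted from the reactant at its lowest located minimum, unless something else is named.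

Of the single points, take first the one whose level name differs from the geometry's own in the basis set alone. In electronic energy in the gas phase, the change from B3LYP-D3(BJ)/def2-SVP to B3LYP-D3(BJ)/def2-TZVP//B3LYP-D3(BJ)/def2-SVP lowers the barrier, counted from the reactant at its lowest located minimum, by 1.2 kcal/mol. Next stands the remaining level of that family of names. In electronic energy in the gas phase, the change from B3LYP-D3(BJ)/def2-SVP to B3LYP/6-31G(d)//B3LYP-D3(BJ)/def2-SVP raises the barrier, counted from the reactant at its lowest located minimum, by 5.7 kcal/mol. The last two levels share another functional and differ from each other in basis set. In electronic energy in the gas phase, the change from B3LYP-D3(BJ)/def2-SVP to ωB97X-D/6-311+G(d,p)//B3LYP-D3(BJ)/def2-SVP raises the barrier, counted from the reactant at its lowest located minimum, by 5.5 kcal/mol. In electronic energy in the gas phase, the change from B3LYP-D3(BJ)/def2-SVP to ωB97X-D/def2-TZVP//B3LYP-D3(BJ)/def2-SVP raises the barrier, counted from the reactant at its lowest located minimum, by 7.3 kcal/mol.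

Now the barriers themselves, in the same order of levels. The starting value is a barrier of 36.7 kcal/mol above the reactant at its lowest located minimum, in electronic energy at B3LYP-D3(BJ)/def2-SVP in the gas phase. The first single point gives a barrier of 35.5 kcal/mol above the reactant at its lowest located minimum, in electronic energy at B3LYP-D3(BJ)/def2-TZVP//B3LYP-D3(BJ)/def2-SVP in the gas phase. The second has a barrier of 42.4 kcal/mol above the reactant at its lowest located minimum, in electronic energy at B3LYP/6-31G(d)//B3LYP-D3(BJ)/def2-SVP in the gas phase. The third brings a barrier of 42.2 kcal/mol above the reactant at its lowest located minimum, in electronic energy at ωB97X-D/6-311+G(d,p)//B3LYP-D3(BJ)/def2-SVP in the gas phase. The fourth comes out at a barrier of 44.0 kcal/mol above the reactant at its lowest located minimum, in electronic energy at ωB97X-D/def2-TZVP//B3LYP-D3(BJ)/def2-SVP in the gas phase.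

What separates the two ends of the step? The same levels answer in the same order. The calculation starts from a reaction energy of 16.6 kcal/mol between the reactant and the product, each at its lowest located minimum, in electronic energy at B3LYP-D3(BJ)/def2-SVP in the gas phase. Next come a reaction energy of 16.2 kcal/mol between the reactant and the product, each at its lowest located minimum, in electronic energy at B3LYP-D3(BJ)/def2-TZVP//B3LYP-D3(BJ)/def2-SVP in the gas phase and a reaction energy of 20.0 kcal/mol between the reactant and the product, each at its lowest located minimum, in electronic energy at B3LYP/6-31G(d)//B3LYP-D3(BJ)/def2-SVP in the gas phase. The remaining pair is a reaction energy of 13.8 kcal/mol between the reactant and the product, each at its lowest located minimum, in electronic energy at ωB97X-D/6-311+G(d,p)//B3LYP-D3(BJ)/def2-SVP in the gas phase and a reaction energy of 15.8 kcal/mol between the reactant and the product, each at its lowest located minimum, in electronic energy at ωB97X-D/def2-TZVP//B3LYP-D3(BJ)/def2-SVP in the gas phase.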